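Start with what stands on the atoms that react. In the diazo compound `COC(=O)[C:4](C)=[N+:8]=[N-:9]` the carbon C4 carries a methyl group and an ester group. C4 is bound to N8, and N8 is bound to the terminal N9. In the alkyne `Cl[C:7]#[CH:1]` the triple bond joins C7, which carries the chlorine, to C1, which carries a hydrogen. The diazo compound offers two ends, C4 and N9, and the alkyne offers two ends, C1 and C7.

Which end meets which? There are two ways to join them, and each leads to a five-membered ring holding C4, N8, N9, C7 and C1. The names of the two paths say where the substituted alkyne carbon C7 ends up. On the substituted carbon at nitrogen path, C4-C1 forms and N9-C7 forms. That path is written `COC(=O)[C:4](C)=[N+:8]=[N-:9].Cl[C:7]#[CH:1]>>COC(=O)[C@:4]1(C)[N:8]=[N:9][C:7](Cl)=[CH:1]1`. Its product has the chlorine on the ring carbon next to N9: `COC(=O)[C@@:4]1(C)[CH:1]=[C:7](Cl)[N:9]=[N:8]1`. On the substituted carbon at carbon path, C4-C7 forms and N9-C1 forms. That path is written `COC(=O)[C:4](C)=[N+:8]=[N-:9].Cl[C:7]#[CH:1]>>COC(=O)[C@:4]1(C)[N:8]=[N:9][CH:1]=[C:7]1Cl`. Its product has the chlorine on the ring carbon next to C4: `COC(=O)[C@:4]1(C)[N:8]=[N:9][CH:1]=[C:7]1Cl`. On both paths C4-N8 drops to a single bond, and the triple bond of the alkyne becomes the double bond of the ring.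

Which pairing looks the natural one from the structures alone? The forecaster reasoned that C4 would remain the more nucleophilic end of the diazo compound despite its ester group. It reasoned that the chlorine on C7 would leave the remote C1 as the better acceptor site of the alkyne. C4 should then seek C1, and N9 should seek C7. The forecaster argued that the methyl and ester groups on C4 would come close to the chlorine if C4 met C7. Pairing C4 with C1 should keep these groups apart and let the slender N9 approach C7. The forecaster expected that the substituted carbon at nitrogen path would have the lower barrier.

Barriers are counted from the separated molecules; unless something else is named they are given in electronic energy, in the gas phase, at ωB97M-V/def2-TZVP//B3LYP-D3(BJ)/def2-SVP. The blind forecast that the substituted carbon at nitrogen path would have the lower barrier does not hold: the barrier in electronic energy above the separated molecules at ωB97M-V/def2-TZVP//B3LYP-D3(BJ)/def2-SVP in the gas phase on the substituted carbon at carbon path, 17.2 kcal/mol, and that on the substituted carbon at nitrogen path, 17.1 kcal/mol, are about the same.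

How far have the new bonds come at each saddle point? Bond orders are Wiberg bond orders in the IAO basis, at B3LYP-D3(BJ)/def2-SVP. The structure with C4 facing C1 shows lengths of 2.24 Å for C4-C1 and 2.29 Å for N9-C7 at the transition state of the substituted carbon at nitrogen path. Of these two bonds, C4-C1 has covered 29% of the way to its product bond order, and N9-C7 has covered 23% of the way to its product bond order. The structure with C4 facing C7 shows lengths of 2.27 Å for C4-C7 and 2.26 Å for N9-C1 at the transition state of the substituted carbon at carbon path. Here C4-C7 has covered 28% of the way to its product bond order, and N9-C1 has covered 25% of the way to its product bond order. As for the position on the path, the transition state is early in both paths.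

How far apart do the two saddle points stand in energy? The barrier in electronic energy above the separated molecules at ωB97M-V/def2-TZVP//B3LYP-D3(BJ)/def2-SVP in the gas phase of the substituted carbon at nitrogen path and that of the substituted carbon at carbon path lie 0.1 kcal/mol apart, which counts as about the same. The substituted carbon at nitrogen path and the substituted carbon at carbon path lie too close to name a winner.

Two further comparisons remain, one of the products and one of the barriers. For the products, the reaction energy in electronic energy between the separate, relaxed molecules of the two sides at ωB97M-V/def2-TZVP//B3LYP-D3(BJ)/def2-SVP in the gas phase on the substituted carbon at carbon path, -54.4 kcal/mol, and that on the substituted carbon at nitrogen path, -54.3 kcal/mol, are about the same. The second comparison takes the barriers at the level of the geometries: the barrier in electronic energy above the separated molecules at B3LYP-D3(BJ)/def2-SVP in the gas phase on the substituted carbon at carbon path, 13.2 kcal/mol, and that on the substituted carbon at nitrogen path, 14.0 kcal/mol, are about the same.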